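`[CoH:5]<-1(<-[C-:2]#[O+])(<-[P:4](c2ccccc2)(c2ccccc2)c2ccccc2)(<-[C-]#[O+])<-[CH2:6]=[CH:1]1CNC[C@H](CON)O`

The chain on C1, with its secondary amine and its hydroxyl and aminooxymethyl groups on a stereocentre, comes through the step untouched, as do the ligands on Co5 besides the alkene and the hydride. The step runs as follows: `[CoH:5]<-1(<-[C-:2]#[O+])(<-[P:4](c2ccccc2)(c2ccccc2)c2ccccc2)(<-[C-]#[O+])<-[CH2:6]=[CH:1]1CNC[C@H](CON)O>>[Co:5](<-[P:4](c1ccccc1)(c1ccccc1)c1ccccc1)([CH2:6][CH2:1]CNC[C@H](CON)O)(<-[C-:2]#[O+])<-[C-]#[O+]`. As drawn, the step is an insertion of an alkene into a cobalt-hydrogen bond that gives the linear alkyl. In the starting complex Co5 bears triphenylphosphine and two carbon monoxide ligands, beside H5 and the alkene C1-C6. Both geometries and energies were taken from a neural network potential, OrbMol v2; OrbMol v2 approximates ωB97M-V/def2-TZVPD, and a small network trained at this level on similar steps corrected energies and geometries alike. C1-H5 forms while Co5-H5 and Co5-C1 turn into an agostic contact. In the product C6 is bonded to Co5 and to C1, and C1 carries the former H5 and the chain. The drawing leaves it out, but at the end H5 and C1 are still held by Co5, an agostic contact. At the start the alkene is already lined up with the bond from Co5 to H5. At the start P4 stands opposite H5 on Co5, and at the end it still stands opposite H5.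

The forecaster had the structures, the type of step, the method and a remark on the start, and no number. The forecaster read a hydride with a side-on alkene turning into an alkyl with an open site, which neighbouring hydrogens of the new bond could partly fill. It judged the cobalt-hydrogen bond fairly weak, and reasoned that the strongly donating phosphine loosened it further and made H5 mobile, while the carbonyl ligands withdrew electron density and kept the alkene ready to accept the hydride. It expected little reorganisation beyond moving H5 away from the phosphine and towards C1. It attributed the cost to partial loss of back-donation from the metal to the alkene and to strain in the ring of atoms at the saddle point. It reasoned that the substituent on C1 added bulk at the carbon receiving hydrogen and, by donation, steadied the bound alkene, for a rise over the unsubstituted case, and it allowed the remote amine and hydroxyl chain only weak contacts. It therefore expected a low barrier and a saddle point early to central, with Co5-H5 stretched only a little and C1-H5 still well above a normal bond.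

Values are gas-phase electronic energy, measured from the starting form. The computation finds a climb of 2.2 kcal/mol to the saddle point. The path was traced from a single initial conformer. End minus start is -0.7 kcal/mol, too little to call one the lower. The guess for the barrier, 8.5 kcal/mol, came out 6.3 kcal/mol too high. How far has H5 travelled towards C1 in the transition state? C1-H5 moves from 1.62 Å at the transition state to 1.22 Å in the second minimum, and the forecast of 1.68 Å for C1-H5 at the saddle point was 0.06 Å too long. What happens to the bond that H5 leaves? Co5-H5 stands at 1.49 Å in the transition structure, against 1.47 Å in the first minimum and 1.64 Å in the second minimum; on Co5-H5 in the transition state the forecaster gave 1.52 Å, which is 0.03 Å too long. How much of the hold on C1 survives? Co5-C1 goes from 2.20 Å through 2.13 Å in the transition structure to 2.16 Å, and the angle Co5-H5-C1 measures 86° in the transition structure. Does the rest of the frame move with these atoms? C1-C6 passes from 1.36 Å through 1.40 Å in the transition state to 1.47 Å, and Co5-C6 is 2.08 Å in the transition state and 1.97 Å in the second minimum. At the transition state Co5-P4 comes to 2.17 Å; it is 2.19 Å in the first minimum and 2.13 Å in the second minimum. Co5-C2 runs from 1.76 Å through 1.78 Å at the saddle to 1.82 Å. All three points were computed with paired spins, as a singlet, and the electronic energies contain no zero-point energy, while a hydrogen moves in this step. Forms with the ligands rearranged were not computed, and no other reactive group of the molecule was tested. In one direction, forward or back, the barrier lies near the error of the method. The drawing fixed which carbon ends on cobalt, and the calculation did not choose it.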